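Before any energy, what do the structures themselves say? The reaction as drawn is `Br[C:8]([CH:2]=[CH2:1])=[CH2:6].CCOC(=O)C[CH:9]=[O:4]>>CCOC(=O)C[C@@H:9]1[CH2:1][CH:2]=[C:8](Br)[CH2:6][O:4]1`. In `[CH2:1]=[CH:2][C:8](=[CH2:6])Br`, bromine sits on C8, next to the methylene end C6 and to C2, which carries the other methylene end C1. In `CCOC(=O)C[CH:9]=[O:4]`, C9 bears the oxygen O4 and a methylene group that leads on to the ester group.

Which bonds must change? C1-C9 and C6-O4 form, closing a six-membered ring. C9-O4 drops to a single bond, C1-C2 and C8-C6 drop to single bonds, and C2-C8 rises to a double bond. The step drawn here, read from left to right, is a hetero-Diels-Alder reaction of a diene with a heterodienophile.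

What should one expect from these structures alone? The forecaster reasoned that a carbonyl was a poor partner for a diene, with a strong and polar pi bond. Bromine on the diene should ease the barrier only slightly. The ester group one atom removed from the carbonyl should add only a small inductive activation. For the reaction energy, the forecaster reasoned that two pi bonds would give way to two new sigma bonds. It thought the lost diene conjugation would cost something. The step should then run downhill, with less released than in an alkene addition.

So what has to be fixed before a number means anything? The setting, unless another is named: electronic energy, ωB97M-V/def2-TZVP//B3LYP-D3(BJ)/def2-SVP, the gas phase, with a barrier measured from the separated molecules. The calculation gives a 24.4 kcal/mol barrier at ωB97M-V/def2-TZVP//B3LYP-D3(BJ)/def2-SVP in the gas phase, in electronic energy, above the separated molecules. The blind forecast of 27.0 kcal/mol for the barrier in electronic energy above the separated molecules at ωB97M-V/def2-TZVP//B3LYP-D3(BJ)/def2-SVP in the gas phase turned out 2.6 kcal/mol too high.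

That figure is one of several for the same saddle point, so what happens once vibrations enter? Adding zero-point energy brings a 26.8 kcal/mol barrier at ωB97M-V/def2-TZVP//B3LYP-D3(BJ)/def2-SVP in the gas phase, in electronic energy with zero-point energy, above the separated molecules. The enthalpy version is a 25.8 kcal/mol barrier at ωB97M-V/def2-TZVP//B3LYP-D3(BJ)/def2-SVP in the gas phase, in enthalpy, above the separated molecules.

What is a free energy of activation? It is the price of reaching the saddle point at a set temperature and pressure, with all the motions of the molecules counted in. Treating the low modes after Grimme brings a 41.3 kcal/mol barrier at ωB97M-V/def2-TZVP//B3LYP-D3(BJ)/def2-SVP in the gas phase, in free energy (low modes after Grimme, 1 atm), above the separated molecules. And the standard state? The molar choice gives a 39.4 kcal/mol barrier at ωB97M-V/def2-TZVP//B3LYP-D3(BJ)/def2-SVP in the gas phase, in free energy (low modes after Grimme, 1 M), above the separated molecules.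

A sceptic asks next how much hangs on the method. Keeping the structures of the saddle point and of the minima on both sides as B3LYP-D3(BJ)/def2-SVP gave them, the barrier in electronic energy above the separated molecules in the gas phase is 17.7 kcal/mol at B3LYP-D3(BJ)/def2-SVP, 16.4 kcal/mol at B3LYP-D3(BJ)/6-31G(d), 19.4 kcal/mol at PBE0-D3(BJ)/def2-TZVP, 25.4 kcal/mol at ωB97X-D/def2-TZVP and 24.4 kcal/mol at ωB97M-V/def2-TZVP.

What about a medium around the molecules? At B3LYP-D3(BJ)/def2-SVP, in electronic energy, the SMD (solvation model based on density) continuum model of toluene in place of the gas phase raises the barrier, counted from the separated molecules, by 1.2 kcal/mol. For the second solvent, at B3LYP-D3(BJ)/def2-SVP, in electronic energy, the SMD (solvation model based on density) continuum model of acetonitrile in place of the gas phase raises the barrier, counted from the separated molecules, by 2.2 kcal/mol.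

Where does the step lead? The path ends with a -27.8 kcal/mol reaction energy at ωB97M-V/def2-TZVP//B3LYP-D3(BJ)/def2-SVP in the gas phase, in electronic energy, between the minima at the two ends of the path. The relaxed molecules yield a -30.0 kcal/mol reaction energy at ωB97M-V/def2-TZVP//B3LYP-D3(BJ)/def2-SVP in the gas phase, in electronic energy, between the separate, relaxed molecules of the two sides. The blind forecast of -12.0 kcal/mol for the reaction energy in electronic energy between the separate, relaxed molecules of the two sides at ωB97M-V/def2-TZVP//B3LYP-D3(BJ)/def2-SVP in the gas phase turned out 18.0 kcal/mol too high.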